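Student: How high is the barrier when the vinyl group of `C=COC(=C)NN` shifts from oxygen to nitrogen and ketene splits off, and what does the saddle point look like?

Tutor: Let me begin with what a forecaster thought on seeing only the structures. The forecaster pictured the vinyl carbon being handed from the oxygen to the hydrazine nitrogen inside a ring of four atoms. It reasoned that the migrating carbon would have to bond to two heteroatoms at once with poor overlap, so the barrier should be high. The forecaster thought that the terminal nitrogen would make its neighbour a better nucleophile toward the vinyl carbon, and that the exocyclic methylene would spare the ketene carbon some reorganisation. It expected these helps to trim the cost without removing it. The forecaster judged that the two products should lie above the conjugated reactant in energy. From this it inferred that the transition state would be late, with the new nitrogen-carbon bond expected to be largely made and the old one expected to be stretched beyond its resting length.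

Now the structures themselves. The labelled reaction is `C=[CH:1][O:6][C:9](=C)[NH:4]N>>C=[C:9]=[O:6].C=[CH:1][NH:4]N`. In the reactant, C1 is bonded to O6, and C9 carries O6, N4 and a methylene group. In the products, `C=[C:9]=[O:6]` holds C9 and O6, and `C=[CH:1][NH:4]N` holds C1 and N4. So N4-C1 forms, C1-O6 breaks and N4-C9 breaks, and C9-O6 rises to a double bond. The four labelled atoms make up the ring at the saddle point.

What do the distances in that ring look like? The calculation gives 1.75 Å for N4-C1 and 1.75 Å for C1-O6 and 1.47 Å for N4-C9 at the transition state. To judge how much each bond has changed we need a measure: the charges are IAO charges and the bond orders are of Wiberg's kind, in the IAO basis, at B3LYP-D3(BJ)/def2-SVP on the data set's geometries. On that measure the calculation gives a bond order of 0.59 for N4-C1 at the transition state and a bond order of 0.54 for C1-O6. For the other breaking bond it gives a bond order of 0.91 for N4-C9, and for the bond that stays in ketene it gives a bond order of 1.20 for C9-O6. On how far each has come: N4-C1 has made 51% of its change in bond order, and C1-O6 has made 48% of its change in bond order. For the third bond, N4-C9 has made 19% of its change in bond order. Over the set, the three forming and breaking bonds have made 39% of their change in bond order on average.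

Next the energies, and a word on convention comes before them: what follows is electronic energy at B3LYP-D3/TZVP in the gas phase wherever nothing else is named, with each barrier counted from the reactant as the data set optimised it on its own. The energies are the RGD1 data set's own, at B3LYP-D3/TZVP; the set assigned the saddle point to this reaction with a trained classifier and reports no path followed from it at a DFT level; bond orders and charges are ours, at B3LYP-D3(BJ)/def2-SVP on the data set's geometries. For the forward step the calculation gives a barrier of 54.4 kcal/mol in electronic energy at B3LYP-D3/TZVP in the gas phase (above the reactant as the data set optimised it on its own). Between the two sides it gives a reaction energy of 5.4 kcal/mol in electronic energy at B3LYP-D3/TZVP in the gas phase (between the molecules of the two sides, each as the data set optimised it on its own). For the back reaction it gives a reverse barrier of 49.1 kcal/mol in electronic energy at B3LYP-D3/TZVP in the gas phase (above the separate products, each as the data set optimised it on its own).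

Now the verdicts, item by item. On the height of the barrier: the blind forecast of 44.0 kcal/mol for the barrier in electronic energy at B3LYP-D3/TZVP in the gas phase (above the reactant as the data set optimised it on its own) came out 10.4 kcal/mol too low. On the forming bond: the blind forecast of 1.90 Å for N4-C1 at the transition state came out 0.15 Å too long, which counts as a hit. On the nitrogen-carbon bond that breaks: the forecast of 1.95 Å for N4-C9 came out 0.48 Å too long. On the position of the saddle point: the blind forecast that the transition state would be late does not hold: the transition state is early.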